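Look at what sits on the reacting atoms in `COC[N:2]=[N+:1]=[N-:4].c1coc([C:9]#[CH:5])c1>>COC[n:2]1[n:1][n:4][c:9](-c2ccco2)[cH:5]1`. N2 carries a methoxymethyl group, while N1 and N4 carry no substituent at all. On the alkyne, C9 carries the furan ring and C5 carries a hydrogen. What has to happen to these two molecules? N2-C5 and N4-C9 form. The five reacting atoms close a ring.

The step drawn here, read from left to right, is a 1,3-dipolar cycloaddition of an azide to an alkyne.

What would you forecast from the drawing alone? The forecaster reasoned that the methoxymethyl group would leave the azide much like a simple alkyl azide. It thought that the furan ring should ease the step slightly against a bare alkyne. It argued that both partners would have to distort from linearity and that this should cost activation energy. The forecaster expected the step to release energy, and it reasoned that two pi bonds would be traded for two new sigma bonds and a new ring conjugated with the furan.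

Now for the calculation, and first for its terms. The setting, unless another is named: electronic energy, ωB97M-V/def2-TZVP//B3LYP-D3(BJ)/def2-SVP, the gas phase, with a barrier measured from the separated molecules.

How high is the saddle point? The calculation gives a barrier of 17.8 kcal/mol at ωB97M-V/def2-TZVP//B3LYP-D3(BJ)/def2-SVP in the gas phase, in electronic energy, above the separated molecules. The blind forecast of 25.0 kcal/mol for the barrier in electronic energy above the separated molecules at ωB97M-V/def2-TZVP//B3LYP-D3(BJ)/def2-SVP in the gas phase lies 7.2 kcal/mol over the calculated value.

That is one number for one saddle point, so let us walk through the kinds of energy, one at a time. With the vibrational ground state included, you reach a barrier of 18.5 kcal/mol at ωB97M-V/def2-TZVP//B3LYP-D3(BJ)/def2-SVP in the gas phase, in electronic energy with zero-point energy, above the separated molecules. The next stop is a barrier of 18.2 kcal/mol at ωB97M-V/def2-TZVP//B3LYP-D3(BJ)/def2-SVP in the gas phase, in enthalpy, above the separated molecules.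

What is the free energy of activation? It is the height of the saddle point above the starting state on the scale that enters the rate of a step.

Here you meet a barrier of 30.8 kcal/mol at ωB97M-V/def2-TZVP//B3LYP-D3(BJ)/def2-SVP in the gas phase, in free energy (harmonic, 1 atm), above the separated molecules. A different treatment of the soft vibrations brings a barrier of 31.8 kcal/mol at ωB97M-V/def2-TZVP//B3LYP-D3(BJ)/def2-SVP in the gas phase, in free energy (low modes after Grimme, 1 atm), above the separated molecules. Switch the standard state and you read a barrier of 28.9 kcal/mol at ωB97M-V/def2-TZVP//B3LYP-D3(BJ)/def2-SVP in the gas phase, in free energy (harmonic, 1 M), above the separated molecules. Make both switches and the entry is a barrier of 29.9 kcal/mol at ωB97M-V/def2-TZVP//B3LYP-D3(BJ)/def2-SVP in the gas phase, in free energy (low modes after Grimme, 1 M), above the separated molecules.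

And where does the count begin? Start at the reactant end of the path and you find a barrier of 21.6 kcal/mol at ωB97M-V/def2-TZVP//B3LYP-D3(BJ)/def2-SVP in the gas phase, in electronic energy, above the complex of the two partners. The same starting point in the free-energy count brings a barrier of 24.7 kcal/mol at ωB97M-V/def2-TZVP//B3LYP-D3(BJ)/def2-SVP in the gas phase, in free energy (harmonic, 1 atm), above the complex of the two partners.

Where does the step lead? The path has a -70.8 kcal/mol reaction energy at ωB97M-V/def2-TZVP//B3LYP-D3(BJ)/def2-SVP in the gas phase, in electronic energy, between the minima at the two ends of the path. Beside it stands a -68.8 kcal/mol reaction energy at B3LYP-D3(BJ)/def2-SVP in the gas phase, in electronic energy, between the minima at the two ends of the path. Last comes a -76.3 kcal/mol reaction energy at ωB97M-V/def2-TZVP//B3LYP-D3(BJ)/def2-SVP in the gas phase, in electronic energy, between the separate, relaxed molecules of the two sides. The blind forecast of -58.0 kcal/mol for the reaction energy in electronic energy between the separate, relaxed molecules of the two sides at ωB97M-V/def2-TZVP//B3LYP-D3(BJ)/def2-SVP in the gas phase lies 18.3 kcal/mol over the calculated value.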